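What do the drawn structures tell before any number is asked for? The alkene `C=C(C)C` is common to both reactions, and in both it meets an aldehyde. In the labelled reaction `C[C:2](C)=[CH2:4].[H]/N=C(/N)[CH:5]=O>>[H]/N=C(/N)[C:5](=O)[CH2:4][CH:2](C)C` the aldehyde carbon C5 carries its oxygen, the hydrogen H5 and a carbamimidoyl group. In `C[C:2](C)=[CH2:4].N#C[CH:5]=O>>C[CH:2](C)[CH2:4][C:5](=O)C#N` the same carbon carries a cyano group in that place, and nothing else is altered. The varied group therefore sits directly on C5, an atom that gives up one bond and takes on another. Read from reactants to product, C5-H5 breaks, C4-C5 forms and C2-H5 forms, while C2-C4 drops to a single bond. At the saddle point the reacting atoms C2, C4, C5 and H5 form a ring of four atoms.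

Three things are open. How high is each barrier? How far has each bond at C5 changed at the saddle point? What charge does C5 carry there?

An energy needs its convention stated: what follows is electronic energy at B3LYP-D3/TZVP in the gas phase wherever nothing else is named, with each barrier counted from the separate reactants, each as the data set optimised it on its own. The energies are the RGD1 data set's own, at B3LYP-D3/TZVP; the set assigned each saddle point to its reaction with a trained classifier and reports no path followed from any of them at a DFT level; bond orders and charges are ours, at B3LYP-D3(BJ)/def2-SVP on the data set's geometries. With that said, from the cyano member to the carbamimidoyl member the barrier in electronic energy at B3LYP-D3/TZVP in the gas phase (above the separate reactants, each as the data set optimised it on its own) goes up by 3.4 kcal/mol, from 40.6 kcal/mol to 44.0 kcal/mol.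

Next come the two saddle points, and a word on the measures used: the charges are IAO charges and the bond orders are of Wiberg's kind, in the IAO basis, at B3LYP-D3(BJ)/def2-SVP on the data set's geometries. The group stands on C5. The bond to ask about at once is C4-C5, the new bond at that carbon, set against the bond that C5 gives up. In the computed bond orders, C4-C5 is further along than C5-H5 at the transition state of the carbamimidoyl member. For the other aldehyde, at the transition state of the cyano member, C5-H5 is less advanced than C4-C5.

How does C4-C5 stand against the other new bond, the one that takes H5 to C2? The analysis has it that at the transition state of the carbamimidoyl member, C4-C5 is further along than C2-H5. Likewise, at the transition state of the cyano member, C2-H5 is less advanced than C4-C5.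

How evenly do the bonds change within each ring? On this measure, the synchronicity at the transition state of the cyano member, 0.59, is larger than that at the transition state of the carbamimidoyl member, 0.49.

What of the atom that bears the varied group? By the population analysis, the charge on C5 at the transition state of the cyano member, 0.21 e, is more positive than that at the transition state of the carbamimidoyl member, 0.18 e.

Is anything left unmoved by the exchange of groups? Here the finding is that the two members are about the same in the mean share of their change in bond order that the three forming and breaking bonds have made, the charge on H5, the charge on C4 and the charge on C2, all at the transition state.

Last, where does each step come out in energy? For the two products `[H]/N=C(/N)C(=O)CC(C)C` and `CC(C)CC(=O)C#N`, the reaction energy in electronic energy at B3LYP-D3/TZVP in the gas phase (between the molecules of the two sides, each as the data set optimised it on its own) for the cyano member, -28.6 kcal/mol, is lower than that for the carbamimidoyl member, -24.5 kcal/mol.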